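`CC[C:9](=O)[O:5]/[CH:4]=[N:7]/c1ccccc1Cl`

Let us look at what stands on the board. C9 is a carbonyl carbon with an ethyl group on it, and its third neighbour is O5. O5 is bonded in turn to C4, which bears one hydrogen and a double bond to N7. N7 carries a benzene ring with a chlorine on the ring carbon next to the point of attachment. So C9 and N7 are linked through O5 and C4, with no direct bond between them.

The reaction as drawn is `CC[C:9](=O)[O:5]/[CH:4]=[N:7]/c1ccccc1Cl>>CC[C:9](=O)[N:7](c1ccccc1Cl)[CH:4]=[O:5]`. The step drawn here, read from left to right, is a Mumm rearrangement. Comparing the two sides, N7-C9 forms and O5-C9 breaks, so C9 moves from oxygen to nitrogen. In the same step C4-O5 rises to a double bond and C4-N7 drops to a single bond. N7 ends with three carbon neighbours: C4, C9 and the ring carbon.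

Our questions are plain ones. How high is the barrier of this step? From which point on the energy surface do we count it? And what happens to the number when the method changes?

We need a convention for a start, and ours is this: the level is ωB97M-V/def2-TZVP//B3LYP-D3(BJ)/def2-SVP in the gas phase, the energies are given in electronic energy and a barrier is counted from the reactant at its lowest located minimum, unless something else is named. The calculation gives the step a barrier that comes to 23.0 kcal/mol above the reactant at its lowest located minimum, in electronic energy at ωB97M-V/def2-TZVP//B3LYP-D3(BJ)/def2-SVP in the gas phase.

Now the starting point. One molecule rearranges here, with no partner to separate from. Still, the path that runs down from the saddle point on the reactant side ends at a minimum of its own. The same saddle point has a barrier that comes to 19.6 kcal/mol above the minimum at the reactant end of the path, in electronic energy at ωB97M-V/def2-TZVP//B3LYP-D3(BJ)/def2-SVP in the gas phase.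

Then the level: what number does each method return for this step? One set of structures, the saddle point and the minima on both sides as optimised at B3LYP-D3(BJ)/def2-SVP, gives a barrier in electronic energy above the reactant at its lowest located minimum in the gas phase of 20.2 kcal/mol at B3LYP-D3(BJ)/def2-SVP, 20.1 kcal/mol at B3LYP-D3(BJ)/def2-TZVP, 23.2 kcal/mol at ωB97X-D/def2-SVP and 23.0 kcal/mol at ωB97M-V/def2-TZVP. How does each of these stand against the level the geometry comes from? When the basis set alone changes, from B3LYP-D3(BJ)/def2-SVP to B3LYP-D3(BJ)/def2-TZVP//B3LYP-D3(BJ)/def2-SVP the barrier, counted from the reactant at its lowest located minimum, moves by 0.1 kcal/mol: the two values count as about the same; both barriers are in electronic energy in the gas phase. When the functional alone changes, from B3LYP-D3(BJ)/def2-SVP to ωB97X-D/def2-SVP//B3LYP-D3(BJ)/def2-SVP the barrier, counted from the reactant at its lowest located minimum, rises by 3.0 kcal/mol; both barriers are in electronic energy in the gas phase.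

Where does the step lead? We arrive at `CC[C:9](=O)[N:7]([CH:4]=[O:5])c1ccccc1Cl`, with N7 now bearing both carbonyl groups. The step has a -14.0 kcal/mol reaction energy between the minima at the two ends of the path, in electronic energy at ωB97M-V/def2-TZVP//B3LYP-D3(BJ)/def2-SVP in the gas phase. The calculation also finds a -15.8 kcal/mol reaction energy between the minima at the two ends of the path, in electronic energy at B3LYP-D3(BJ)/def2-SVP in the gas phase.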